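`Cl[C:7]#[N+:5][O-:9].FC(F)(F)[N:8]=[CH2:4]`

What happens to this ring closure when the group on N8 is a cyanomethyl group in place of a trifluoromethyl group?

Start with the bonds to be made: in `Cl[C:7]#[N+:5][O-:9].FC(F)(F)[N:8]=[CH2:4]>>FC(F)(F)[N:8]1[C:7](Cl)=[N:5][O:9][CH2:4]1`, C7-N8 and O9-C4 form. As drawn, C7-N5 drops to a double bond and N8-C4 drops to a single bond. The atoms N8, C7, N5, O9 and C4 end up in a five-membered ring.

The partner `[O-][N+]#CCl` stays the same in both reactions. The trifluoromethyl member brings `[CH2:4]=[N:8]C(F)(F)F`, and the cyanomethyl member brings `[CH2:4]=[N:8]CC#N`. The one difference is the group on N8, and N8 is an atom that gains a bond, so the change sits directly on a reacting atom. In the trifluoromethyl group the carbon on N8 carries three fluorines. In the cyanomethyl group a methylene carbon stands between N8 and the cyano group.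

Two questions are open. How high is the barrier in each member, and what differs around N8 at the transition state?

One convention before the energies: barriers are counted from the separated molecules; unless something else is named they are given in electronic energy, in the gas phase, at ωB97M-V/def2-TZVP//B3LYP-D3(BJ)/def2-SVP. In the calculation, from the trifluoromethyl member to the cyanomethyl member the barrier in electronic energy above the separated molecules at ωB97M-V/def2-TZVP//B3LYP-D3(BJ)/def2-SVP in the gas phase goes up by 2.8 kcal/mol, from 7.0 kcal/mol to 9.8 kcal/mol.

Now the transition states, with a second convention: by bond order is meant the Wiberg bond order in the IAO basis, by charge the IAO charge, at B3LYP-D3(BJ)/def2-SVP. The calculation finds that the transition state is early in both members.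

Begin at N8, the atom that carries the group, and with the new bond C7-N8. What charge sits at each end of it? The charge on N8 at the transition state of the cyanomethyl member, -0.24 e, is more positive than that at the transition state of the trifluoromethyl member, -0.31 e, and at the other end of that bond the charge on C7 at the transition state of the cyanomethyl member, -0.03 e, is more negative than that at the transition state of the trifluoromethyl member, 0.00 e.

Then comes O9-C4. What sits on its carbon? The charge on C4 at the transition state of the trifluoromethyl member, -0.06 e, is more positive than that at the transition state of the cyanomethyl member, -0.10 e.

What about the charge on O9 and the progress of the two new bonds? The two members are about the same in the mean share of their change in bond order that the two forming bonds have made and the charge on O9, all at the transition state.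

How evenly do C7-N8 and O9-C4 grow? In the optimised structures, O9-C4 and C7-N8 are about equally far along at the transition state of the trifluoromethyl member. Across the pair, the synchronicity at the transition state of the cyanomethyl member, 0.87, is smaller than that at the transition state of the trifluoromethyl member, 0.98.

The step ends at `FC(F)(F)N1CON=C1Cl` and `N#CCN1CON=C1Cl`, and for these two, the reaction energy in electronic energy between the separate, relaxed molecules of the two sides at ωB97M-V/def2-TZVP//B3LYP-D3(BJ)/def2-SVP in the gas phase for the cyanomethyl member, -52.6 kcal/mol, is lower than that for the trifluoromethyl member, -51.2 kcal/mol.

A last pair of barriers closes the comparison: the barrier in electronic energy above the separated molecules at B3LYP-D3(BJ)/def2-SVP in the gas phase for the trifluoromethyl member, 3.6 kcal/mol, is lower than that for the cyanomethyl member, 4.8 kcal/mol.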